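Look at the two rings on the board, `O=[S:2]1(=O)[CH2:1][CH:8]=[CH:3][C@H:7]1c1ccc(Br)cc1` and `O=[S:2]1(=O)[CH2:1][CH:8]=[CH:3][C@@H:7]1Cc1ccccc1`. You have a five-membered ring with a sulfonyl group and one double bond, and only one thing differs: the group on C7. What sits there? In the 4-bromophenyl member an aromatic ring is bonded straight to C7. In the benzyl member a methylene stands between C7 and the phenyl ring. Now ask what C7 does in the reaction. Sulfur dioxide leaves, so C1-S2 breaks and C7-S2 breaks, while C1-C8 and C3-C7 rise to double bonds and C8-C3 drops to a single bond. The change therefore sits directly on an atom that loses a bond.

Which member would you bet on? The forecaster pictured C7 taking on allylic character while its bond to sulfur loosened. It expected the 4-bromophenyl ring to conjugate with the emerging orbital on C7 and stabilize the transition state. The forecaster thought the benzyl group would offer no direct conjugation and act like a simple alkyl group. The forecaster concluded that the 4-bromophenyl member would have the lower barrier, and it inferred a size for the gap from what such conjugation should be worth.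

Unless something else is named, an energy here is an electronic energy at ωB97M-V/def2-TZVP on geometries from B3LYP-D3(BJ)/def2-SVP in the gas phase, and a barrier is counted from the reactant at its lowest located minimum. On the order of the two members, the blind forecast that the 4-bromophenyl member would have the lower barrier holds: the barrier in electronic energy above the reactant at its lowest located minimum at ωB97M-V/def2-TZVP//B3LYP-D3(BJ)/def2-SVP in the gas phase for the 4-bromophenyl member, 29.4 kcal/mol, is lower than that for the benzyl member, 31.7 kcal/mol. The size of the gap comes next: the blind forecast of 3.0 kcal/mol for the gap by which the 4-bromophenyl member would lie below the other, both barriers taken in electronic energy above the reactant at its lowest located minimum at ωB97M-V/def2-TZVP//B3LYP-D3(BJ)/def2-SVP in the gas phase, came out 0.7 kcal/mol too large, which counts as a hit. The barrier in electronic energy above the reactant at its lowest located minimum at ωB97M-V/def2-TZVP//B3LYP-D3(BJ)/def2-SVP in the gas phase of the benzyl member lies 2.3 kcal/mol above that of the 4-bromophenyl member.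

Now open up each transition state. Bond orders are Wiberg bond orders in the IAO basis, at B3LYP-D3(BJ)/def2-SVP. The group sits on C7. The bond to ask about is C7-S2, and then C1-S2 at the bare methylene. How far has each of them come, and how evenly do they change? The two members are about the same in the mean share of their change in bond order that the two breaking bonds have made, the share of its change in bond order that C1-S2 has made, the share of its change in bond order that C7-S2 has made and the synchronicity, all at the transition state. And where does the saddle point stand on the path? The transition state is central in both members.

Where does the step end? Each member ends at sulfur dioxide and its own diene, `C=C/C=C/c1ccc(Br)cc1` for the 4-bromophenyl member and `C=C/C=C/Cc1ccccc1` for the benzyl member. The reaction energy in electronic energy between the separate, relaxed molecules of the two sides at ωB97M-V/def2-TZVP//B3LYP-D3(BJ)/def2-SVP in the gas phase for the benzyl member, 16.4 kcal/mol, is higher than that for the 4-bromophenyl member, 13.6 kcal/mol.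

One question remains: what do the barriers look like at the level that supplied the geometries? The barrier in electronic energy above the reactant at its lowest located minimum at B3LYP-D3(BJ)/def2-SVP in the gas phase for the benzyl member, 19.4 kcal/mol, is higher than that for the 4-bromophenyl member, 15.7 kcal/mol.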